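A: On seeing the structures, the forecaster thought of the empty orbital on boron.

B: Which structures?

A: These two, joined as a reaction: `COc1cccc([C:1](=[O:8])[CH2:4][B:3](C)C)c1>>COc1cccc([C:1]([O:8][B:3](C)C)=[CH2:4])c1`.

B: What kind of step is that?

A: As drawn, from left to right, this step is a 1,3-shift of boron from carbon to oxygen in an alpha-boryl ketone.

B: Which bonds are involved?

A: B3-O8 forms and B3-C4 breaks, while C4-C1 rises to a double bond and C1-O8 drops to a single bond.

B: What did the forecaster make of the empty orbital?

A: The forecaster reasoned that the oxygen lone pair could begin to coordinate to boron while the bond to C4 was still largely intact. It thought the two methyl groups would keep boron electrophilic. It expected the meta methoxy group to have a modest effect on the barrier.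

B: Where was the cost supposed to lie?

A: The forecaster expected the main cost to lie in forming the ring through B3, C4, C1 and O8, and it assumed that tilting the boryl group would add to that cost.

B: And the look of the transition state?

A: The forecaster pictured boron bridging C4 and O8. It expected the bond to C4 to be considerably stretched, and it expected the bond to O8 to be partly formed. The forecaster reasoned that trading the carbon-boron bond for a much stronger boron-oxygen bond would make the step strongly downhill. It concluded that such a step should have no late transition state, but that the motion of boron should make it central.

B: Now the energies. On what footing do they stand?

A: What follows is electronic energy at ωB97M-V/def2-TZVP on geometries from B3LYP-D3(BJ)/def2-SVP in the gas phase wherever nothing else is named, with each barrier counted from the reactant at its lowest located minimum. The saddle point carries a single imaginary frequency of 381i cm-1.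

B: How high is it?

A: The calculation gives a barrier in electronic energy above the reactant at its lowest located minimum at ωB97M-V/def2-TZVP//B3LYP-D3(BJ)/def2-SVP in the gas phase that comes to 9.1 kcal/mol. The blind forecast of 17.0 kcal/mol for the barrier in electronic energy above the reactant at its lowest located minimum at ωB97M-V/def2-TZVP//B3LYP-D3(BJ)/def2-SVP in the gas phase was 7.9 kcal/mol too high. The step as a whole carries a -15.1 kcal/mol reaction energy in electronic energy between the separate, relaxed molecules of the two sides at ωB97M-V/def2-TZVP//B3LYP-D3(BJ)/def2-SVP in the gas phase.

B: Take the bond to carbon next. What are its distances?

A: The path opens with a B3-C4 distance of 1.60 Å at the reactant end of the path, and the optimised structure of the saddle point has a B3-C4 distance of 1.91 Å at the transition state. The forecast of 1.95 Å for B3-C4 was 0.04 Å too long, which counts as a hit.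

B: And the bond to oxygen?

A: The path closes with a B3-O8 distance of 1.37 Å at the product end of the path, and the saddle point has a B3-O8 distance of 1.56 Å at the transition state. The forecast of 1.75 Å for B3-O8 was 0.19 Å too long. By bond order is meant the Wiberg bond order in the IAO basis, by charge the IAO charge, at B3LYP-D3(BJ)/def2-SVP.

B: What are the bond orders at the saddle point?

A: The computed structure has B3-O8 with a bond order of 0.73 at the transition state and B3-C4 with a bond order of 0.53. Beside them stand C4-C1 with a bond order of 1.32 and C1-O8 with a bond order of 1.30.

B: What do the charges on boron and oxygen do?

A: Boron carries 0.37 e on B3 at the reactant end of the path and 0.33 e on B3 at the transition state. O8 carries -0.41 e on O8 at the reactant end of the path and -0.37 e on O8 at the transition state.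

B: What does the motion across the saddle point look like?

A: B3-C4 makes up 85% of the stretching of the two forming and breaking bonds in the imaginary mode, and B3-O8 makes up 15% of the stretching of the two forming and breaking bonds in the imaginary mode.

B: How far along is each bond?

A: B3-O8 stands at 59% of its change in bond order at the transition state, and B3-C4 stands at 44% of its change in bond order. B3-O8 is further along than B3-C4 at the transition state, with a synchronicity of 0.85 at the transition state. The two forming and breaking bonds have made 52% of their change in bond order on average at the transition state. The blind forecast that the transition state would be central holds: the saddle point is central.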